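What can I read off this step from its structures, and what does it tell me about a further step of the same class?

Begin with the groups at the reacting atoms in the drawing, `C[C:8](=[O:3])[SiH2:5]c1ccco1>>C[C:8][O:3][SiH2:5]c1ccco1`. In the reactant, C8 bears a methyl group, and Si5 bears two hydrogens and a furan ring, joined to silicon through the ring carbon next to the ring oxygen. The step drawn here, read from left to right, is a 1,2-shift of silicon from carbon to oxygen in an acylsilane. The molecule on the left, `C[C:8](=[O:3])[SiH2:5]c1ccco1`, is that acylsilane: its carbonyl carbon C8 is bonded to Si5 and double-bonded to O3. The molecule on the right, `C[C:8][O:3][SiH2:5]c1ccco1`, is a carbene: C8 holds two bonds, one to its methyl group and one to O3. Si5-O3 is the new bond, Si5-C8 is lost, and C8-O3 drops to a single bond.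

The comparison is of electronic energies in the gas phase; by reaction energy is meant the difference between the reactant and the product, each at its lowest located minimum; both levels are run on one set of geometries, from B3LYP-D3(BJ)/def2-SVP. For this step the calculation gives a reaction energy of 33.4 kcal/mol at B3LYP-D3(BJ)/def2-SVP and of 27.1 kcal/mol at ωB97M-V/def2-TZVP, a shift of -6.3 kcal/mol. Within the class, over 105 counted steps, shifts run from -6.9 kcal/mol to -6.3 kcal/mol in eight cases of ten, with a median of -6.6 kcal/mol; this step, one of those counted, lies at the upper end of that span. With a further step of this class in hand, the estimate of the reaction energy at ωB97M-V/def2-TZVP is the value at B3LYP-D3(BJ)/def2-SVP less 6.6 kcal/mol; the margin is 0.3 kcal/mol, that span's farthest reach from its median; such a margin covers the move from one level to the other and says nothing of the error left at the second. This step by the rule: 33.4 kcal/mol less 6.6 kcal/mol comes to 26.8 kcal/mol; the calculation at ωB97M-V/def2-TZVP has 27.1 kcal/mol; 0.3 kcal/mol apart, inside the margin.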